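On seeing the structures, the forecaster thought of a dipolar cycloaddition across a ring double bond of a quinone. The drawn reaction is `N#C[C:2]#[N+:8][O-:6].O=C1C=C(Cl)C(=O)[CH:7]=[CH:4]1>>N#C[C:2]1=[N:8][O:6][C@@H:7]2C(=O)C(Cl)=CC(=O)[C@H:4]12`. Partner A is `N#C[C:2]#[N+:8][O-:6]`, which bears C2, O6 and N8, and partner B is `O=C1[CH:4]=[CH:7]C(=O)C(Cl)=C1`, which bears C4 and C7. As drawn, C2 carries a cyano group and is tied through N8 to O6, which bears the formal negative charge, while N8 bears the positive one. C4 and C7 are the two hydrogen-bearing carbons of a ring double bond, each next to a carbonyl group; the chlorine sits on the other double bond of that six-membered ring. C2-C4 forms and O6-C7 forms, so a new five-membered ring is fused onto the carbocycle.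

The forecaster reasoned that the cyano group should make the dipole electron-poor and pull its frontier orbitals down. It reasoned that the two carbonyl groups should do the same to the alkene. With both sides electron-poor, the forecaster expected a mediocre orbital match, and it expected a barrier above that of an addition to a simple alkene. For the geometry, the forecaster pictured the two new bonds closing in one event with unequal progress. It reasoned that the alkene would act as the nucleophile toward C2, so that the carbon-carbon contact should be the tighter one and the carbon-oxygen contact the more stretched. Two sigma bonds would be won at the cost of a pi bond and the dipole, so the forecaster expected an exothermic step. From that it inferred a saddle point on the reactant side, with both contacts still stretched relative to their final values.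

Geometry comes before energy. The optimised saddle point, whose reacting atoms make a ring of five, has a single imaginary frequency of 401i cm-1. In that structure the carbon-carbon contact appears as a C2-C4 distance of 2.17 Å at the transition state, against a C2-C4 distance of 1.52 Å at the product end of the path. The blind forecast of 2.20 Å for C2-C4 at the transition state was 0.03 Å too long, which counts as a hit. The oxygen end shows an O6-C7 distance of 2.31 Å, to be set beside an O6-C7 distance of 1.47 Å at the product end of the path. For this second contact, the blind forecast of 2.40 Å for O6-C7 at the transition state was 0.09 Å too long, which counts as a hit.

How far the bonding has come needs a definition: by bond order is meant the Wiberg bond order in the IAO basis, by charge the IAO charge, at B3LYP-D3(BJ)/def2-SVP. On that scale C2-C4 has made 32% of its change in bond order at the transition state, and O6-C7 has made 24% of its change in bond order. The calculation adds that the two forming bonds have made 28% of their change in bond order on average, and that along the path the bonds change in one stage. Regarding the place of the saddle point on the path, the blind forecast that the transition state would be early holds: the saddle point is early.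

The orbital question has computed numbers as well: the gap from the HOMO of partner A to the LUMO of partner B at B3LYP-D3(BJ)/def2-SVP, 4.5 eV, is smaller than the gap from the HOMO of partner B to the LUMO of partner A at B3LYP-D3(BJ)/def2-SVP, 5.4 eV. At the saddle point the calculation finds a net charge of 0.00 e on partner A at the transition state. At this level, neither the gaps nor the net charge bears out the forecaster's guess that the alkene would act as the nucleophile.

For the energies a convention is required: the level is B3LYP-D3(BJ)/def2-TZVP//B3LYP-D3(BJ)/def2-SVP in the gas phase and the energies are given in electronic energy, unless something else is named; a barrier is counted from the separated molecules. The step as a whole has a reaction energy in electronic energy between the separate, relaxed molecules of the two sides at B3LYP-D3(BJ)/def2-TZVP//B3LYP-D3(BJ)/def2-SVP in the gas phase that comes to -27.0 kcal/mol. The height of the saddle point depends on the functional and basis set: the barrier in electronic energy above the separated molecules in the gas phase, always with the saddle point and the minima on both sides as optimised at B3LYP-D3(BJ)/def2-SVP, comes to 9.4 kcal/mol at B3LYP-D3(BJ)/def2-SVP, 14.2 kcal/mol at M06-2X/6-311+G(d,p), 16.6 kcal/mol at M06-2X/def2-TZVP, 15.7 kcal/mol at ωB97X-D/def2-TZVP and 11.9 kcal/mol at B3LYP-D3(BJ)/def2-TZVP. On the height, the blind forecast of 14.0 kcal/mol for the barrier in electronic energy above the separated molecules at B3LYP-D3(BJ)/def2-TZVP//B3LYP-D3(BJ)/def2-SVP in the gas phase was 2.1 kcal/mol too high. With the geometries unchanged, a better level, ωB97M-V/def2-TZVP, gives this step a reaction energy of -40.8 kcal/mol.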